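What the forecaster could see was the reaction as drawn, with the bonds that change: `C1(=C\N(C)C)/C(N2[C@H](C(N([C@@H](C)c3ccccc3)[C@@H]2[N:6](C)C)=O)C1)=O.Fc1ccc([CH2:9][Br:1])cc1>>c1cc(ccc1[CH2:9][N+:6](C)([C@@H]1N2[C@H](C(=O)N1[C@@H](C)c1ccccc1)C/C(C2=O)=C\N(C)C)C)F.[Br-:1]`. It could see no number of the calculation.

Which atoms react? The substrate is built on two fused five-membered rings, each with a carbonyl group. It also bears two dimethylamino groups. N6 belongs to the one on the ring carbon between the two ring nitrogens. In the fluorobenzyl bromide, C9 is the methylene carbon between the aromatic ring and Br1. N6-C9 forms and C9-Br1 breaks. In the product N6 bears four carbon substituents and a formal positive charge, and Br1 is a bromide anion.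

In kind, the step is an SN2 attack on an alkyl halide by a tertiary amine.

How high should the barrier be? The forecaster reasoned that turning two neutral molecules into a cation and an anion would cost energy at the transition state. It reasoned that conjugation with the ring at the benzylic carbon should help. It also reasoned that bromide would be a good leaving group. It thought the neighbouring amide-type nitrogens would weaken the lone pair on N6. It judged that the bicyclic framework and the phenylethyl group would make the approach harder. It also expected a further free-energy cost from joining two molecules into one.

What should the two changing bonds look like at the transition state? The forecaster pictured a late transition state. It expected C9-Br1 to be stretched beyond its normal length. It expected N6-C9 to be only moderately longer than its final length.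

What does the calculation say about this step? The energies and geometries rest on a neural network potential, OrbMol v2. Gas-phase free energy (low modes after Grimme, 1 atm and 298 K) is meant, counted from the separated molecules, unless said otherwise.

How high is the barrier, then? The calculation arrives at a barrier that comes to 29.7 kcal/mol. The blind guess of 31.0 kcal/mol for the barrier proved 1.3 kcal/mol too high. The barrier rests on one starting conformer.

Now the two bonds, one at a time. Wiberg bond orders and charges stem from GFN2-xTB.

What of the forming bond? The saddle point carries a bond order of 0.29 for N6-C9 at the transition state. The optimised structures give N6-C9 measuring 1.52 Å at the product end and N6-C9 at 2.05 Å in the transition structure. The guess of 2.08 Å for N6-C9 was 0.03 Å too long.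

And the breaking bond? The saddle point carries a bond order of 0.50 for C9-Br1. The computed geometries have C9-Br1 of length 1.96 Å at the path's start and C9-Br1 at 2.54 Å at the saddle point. The forecast of 2.52 Å for C9-Br1 turned out 0.02 Å too short. The potential approximates ωB97M-V in def2-TZVPD.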